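`CO[C:1]1=[C:9](OC(C)(C)C)[CH2:2][S:3](=O)(=O)[CH2:4]1`

C2-S3 and C4-S3 are the two bonds to break in `CO[C:1]1=[C:9](OC(C)(C)C)[CH2:2][S:3](=O)(=O)[CH2:4]1>>CO[C:1]([C:9](OC(C)(C)C)=[CH2:2])=[CH2:4].O=[S:3]=O`, and no pair of atoms that stand apart in the reactant has to be joined.

The step drawn here, read from left to right, is a cheletropic loss of sulfur dioxide from a 3-sulfolene to a diene.

What is the starting molecule? It is `CO[C:1]1=[C:9](OC(C)(C)C)[CH2:2][S:3](=O)(=O)[CH2:4]1`, a five-membered ring of C1, C9, C2, S3 and C4. S3 carries two oxygen atoms, each by a double bond, and lies between C2 and C4. The one carbon-carbon double bond of the ring joins C1 and C9.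

What sits at the reacting atoms? C1 bears a methoxy group and C9 a tert-butoxy group, each attached through its oxygen. C2 and C4 are methylene carbons, with two hydrogens apiece.

What is new in the products? S3 with its two oxygen atoms is now the separate molecule `O=S=O`, and the carbons form the open-chain diene `[CH2:4]=[C:1](OC)[C:9](=[CH2:2])OC(C)(C)C`. C2-C9 rises to a double bond, C1-C4 rises to a double bond, and C9-C1 drops to a single bond. C2 and C4 are now terminal methylene ends.

One level throughout, B3LYP-D3(BJ)/def2-SVP, gas phase, geometries and harmonic frequencies included; in this class one molecule passes through the saddle point; each barrier is taken from the reactant at its lowest located minimum. A barrier with zero-point energy is the electronic barrier plus the change in the energy that vibrations retain at absolute zero. -2.0 kcal/mol: that is the correction of this step, whose barrier is 19.4 kcal/mol in electronic energy and 17.4 kcal/mol with zero-point energy. 488 of this class's steps give a median correction of -2.0 kcal/mol; their middle four fifths span -2.2 kcal/mol to -1.7 kcal/mol; the step told here lies inside that range. Taking 2.0 kcal/mol off the electronic barrier of each of these steps gave the one with zero-point energy to within 0.3 kcal/mol in at least four cases in five: the margin to keep. Here: 17.4 kcal/mol with the median correction, 17.4 kcal/mol by the calculation: 0.0 kcal/mol apart, inside the margin. B3LYP-D3(BJ)/def2-SVP puts this step's electronic barrier too low: on the same geometries ωB97M-V/def2-TZVP gives 32.1 kcal/mol.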